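In `F[C:2](=[CH2:4])[CH:5]=[O:8]` a fluorine atom sits on C2. C2 also carries the methylene end C4 through a double bond and, through a single bond, the aldehyde carbon C5, whose oxygen is O8. The four atoms C4, C2, C5 and O8 thus make a chain of two double bonds joined by one single bond, with the fluorine on an inner atom and only hydrogen on the outer carbon C4.

The partner is `C1[CH:7]=[CH:9]1`, a ring of three carbons. C7 and C9 share the double bond and each bears one hydrogen, while an unlabelled methylene joins them as the third ring atom.

What do the two partners make? The product as drawn is `F[C:2]1=[CH:5][O:8][C@H:9]2C[C@H:7]2[CH2:4]1`. C4 is bonded to C7 and O8 to C9, so a ring of six atoms closes through C2, C5, O8, C9, C7 and C4. The three-membered ring remains, fused to the new ring at C7 and C9.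

Which bonds change? C4-C7 forms and O8-C9 forms. C4-C2 drops to a single bond, C5-O8 drops to a single bond, and C7-C9 drops to a single bond. C2-C5 rises to a double bond.

What becomes of the groups? The fluorine stays on C2, which is now a doubly bonded ring carbon. C5 keeps its hydrogen and has stopped being an aldehyde carbon, and O8 ends up as a ring atom bonded to C5 and C9. The bonds from C7 and C9 to the unlabelled methylene stand on neither side of the change.

What stands between these structures? At the saddle point the reacting atoms form a ring of six atoms, and its shape is endo.

Each number in a solvent rests on single points at the gas-phase geometries, in electronic energy at B3LYP-D3(BJ)/def2-SVP, and is set against the gas phase; the barrier is counted from the complex of the two partners; up to 0.5 kcal/mol counts as about the same.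

The calculation finds a barrier of 10.8 kcal/mol in the gas phase.

For acetonitrile, the conductor-like model lowers the barrier by 0.1 kcal/mol; SMD raises it by 0.1 kcal/mol: both count as about the same as in the gas phase.

For toluene, the conductor-like model leaves the barrier unchanged to the tenth of a kcal/mol; SMD raises it by 0.2 kcal/mol: both count as about the same as in the gas phase.

In the conductor-like model the barrier comes out about the same in acetonitrile and in toluene: 0.1 kcal/mol apart.

The charges are IAO charges.

The labelled atoms are C2, C4, C5, C7, O8 and C9 as drawn: at them C4-C7 forms, O8-C9 forms, C4-C2, C5-O8 and C7-C9 drop to single bonds, and C2-C5 rises to a double bond.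

The labelled atoms bear 0.12 e less charge, whatever its sign, at the transition state than at the reactant end of the path.

Take 100 steps computed alike whose labelled atoms bear over 0.10 e less charge, signs aside, at the transition state: acetonitrile in the conductor-like model lowers the barrier in 31 of them, leaves it about the same in 36 and raises it in 33; this step is among the 36 with about the same barrier; in SMD acetonitrile leaves this step's barrier about the same.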